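Student: Given `O=C(c1ccc(-[c:5]2[n:3][n:4][c:9](C)[n:11][n:6]2)cc1)Nc1nnc(s1)-c1c(ccc(c1)OC)OC.[CH:8]1=[CH:10]CC1>>O=C(c1ccc([C@:5]23[N:3]=[N:4][C@:9]([N:11]=[N:6]2)([C@H:10]2CC[C@@H:8]32)C)cc1)Nc1nnc(-c2cc(ccc2OC)OC)s1`, which bonds change, and how high is the barrier?

Tutor: Take the labels one at a time. Two bonds have to form, C5-C8 and C9-C10, and nothing breaks outright in the drawing. C8-C10 becomes single. In the nitrogen ring, C5-N6, C5-N3, N11-C9 and C9-N4 each drop to a single bond, while N6-N11 and N4-N3 each rise to a double bond. The drawing shows a cycloaddition of an alkene to a tetrazine, as far as the bicycle that still holds nitrogen.

Now look at what sits on the reacting atoms. C5 carries the benzene ring that links through the amide to the thiadiazole and its dimethoxyphenyl group. C9 carries a methyl group. C8 and C10 each carry one hydrogen, and two methylene groups complete the cyclobutene ring. That leaves open questions. Do the aryl-bearing C5 and the methyl-bearing C9 bond to the same extent at the saddle point? How far have the ring bonds changed there? Which partner gives electrons?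

A word on the measures: GFN2-xTB supplied charges and Wiberg bond orders.

Begin with the distances: C5-C8 in the transition structure, 2.18 Å, is longer than C9-C10, 2.12 Å. The finished bonds come out with C5-C8 at 1.55 Å at the path's product end and a C9-C10 distance of 1.54 Å at the path's product end.

Turning to the bonding, the calculation finds a bond order of 0.27 for C5-C8 at the saddle point and a bond order of 0.31 for C9-C10. The alkene carbons show a bond order of 1.52 for C8-C10. In the nitrogen ring, the bonds at C5 show a bond order of 1.23 for C5-N6 and a bond order of 1.24 for C5-N3. Those at C9 show a bond order of 1.23 for N11-C9 and a bond order of 1.23 for C9-N4. The two nitrogen pairs show a bond order of 1.54 for N6-N11 and a bond order of 1.54 for N4-N3.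

And the electrons? The cyclobutene has given up electron density at the saddle point, and the substrate has taken up electron density at the saddle point.

Now your question about the energy. The source of both geometries and energies is a neural network potential, OrbMol v2. The potential was fitted to ωB97M-V with def2-TZVPD. Energies and geometries both carry a correction from a small network trained on similar steps at the potential's target DFT level. On energies, barriers start from the complex of the two partners, as gas-phase electronic energy.

How high is the climb? The calculation finds a 14.7 kcal/mol barrier. A single conformer and arrangement of the partners was followed, and a lower one may exist.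

And where does the step finish? For the whole step, the balance is a -23.6 kcal/mol reaction energy, between the minima at either end.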